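The forecaster could see the two drawn structures, the list of bonds that change, and the level and medium asked for; no energy, length or bond order of the calculation was available to it. The reactant `[CH2:5]=[N:4]/[CH:7]=[CH:9]\[C:8]1(C)N[O:2]1` carries a three-membered ring made of C8, a nitrogen and O2, and C8 also bears a methyl group and a chain that runs through C9, C7 and N4 to the terminal methylene carbon C5. In the product `C[C:8]1=[CH:9][CH:7]=[N:4][CH2:5][O:2]N1` the oxygen sits on C5, and the ring has seven members. Two bonds are exchanged as drawn: C5-O2 forms and C8-O2 breaks. The reacting atoms O2, C8, C9, C7, N4 and C5 close a ring of six at the transition state.

The forecaster mistook this six-atom cycle for a shift of the Claisen type, though it is a sigmatropic shift of a single atom, O2, from C8 to C5. On that premise it reasoned that Claisen-type shifts have a typical cost, and that the opening of the small ring should reduce it. The forecaster argued that the imine carbon would pull on the oxygen, so the barrier should come down further. For the geometry, the forecaster pictured the usual six-membered cycle with both carbon-oxygen contacts stretched beyond ordinary bond lengths, and it expected the forming contact to be the longer of the two. The forecaster judged that the bond orders would be roughly midway in their transfer, so it expected a central transition state.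

The geometry comes before any energy. At the start, the calculation gives a C8-O2 distance of 1.41 Å at the reactant end of the path. At the saddle point the same contact appears as a C8-O2 distance of 1.75 Å at the transition state. On this length: the forecast of 1.95 Å for C8-O2 came out 0.20 Å too long. The other contact ends as a C5-O2 distance of 1.46 Å at the product end of the path. The calculation gives for it a C5-O2 distance of 1.83 Å at the transition state. On this length: the forecast of 2.05 Å for C5-O2 came out 0.22 Å too long. The saddle point itself is identified by a single imaginary frequency of 690i cm-1.

How far the two bonds have come is a matter of bond orders, and here the bond orders are of Wiberg's kind, in the IAO basis and the charges are IAO charges, at B3LYP-D3(BJ)/def2-SVP. The calculation gives C5-O2 with a bond order of 0.47 at the transition state and C8-O2 with a bond order of 0.49. Expressed as progress, the two forming and breaking bonds have made 51% of their change in bond order on average. On the position of the saddle point: the blind forecast that the transition state would be central holds: the saddle point is central.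

The remaining question is the height of the barrier. For the energies, what follows is electronic energy at ωB97M-V/def2-TZVP on geometries from B3LYP-D3(BJ)/def2-SVP in the gas phase wherever nothing else is named, with each barrier counted from the minimum at the reactant end of the path. The geometry level itself gives a 21.9 kcal/mol barrier in electronic energy above the minimum at the reactant end of the path at B3LYP-D3(BJ)/def2-SVP in the gas phase. A second functional gives a 28.8 kcal/mol barrier in electronic energy above the minimum at the reactant end of the path at M06-2X/def2-TZVP//B3LYP-D3(BJ)/def2-SVP in the gas phase. The calculation then gives a 25.5 kcal/mol barrier in electronic energy above the minimum at the reactant end of the path at ωB97M-V/def2-TZVP//B3LYP-D3(BJ)/def2-SVP in the gas phase. On the barrier: the blind forecast of 23.0 kcal/mol for the barrier in electronic energy above the minimum at the reactant end of the path at ωB97M-V/def2-TZVP//B3LYP-D3(BJ)/def2-SVP in the gas phase came out 2.5 kcal/mol too low.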